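`[CH:5]1=[CH:9][CH2:6][S:8][CH:3]=[CH:2]1>>[CH:5](/[CH:9]=[CH2:6])=[CH:2]/[CH:3]=[S:8]`

`COC(=O)c1ccc([C:5]2=[CH:9][CH2:6][S:8][CH:3]=[CH:2]2)cc1>>COC(=O)c1ccc(/[C:5]([CH:9]=[CH2:6])=[CH:2]/[CH:3]=[S:8])cc1`

The two reactions drawn here belong to one class: read from left to right, each is a six-electron ring opening of a 2H-thiopyran, in which the bond from sulfur to the saturated ring carbon breaks, to an open-chain thiocarbonyl compound with a cis middle double bond.

Both reactions start from the same six-membered ring, built from five carbons and one sulfur and holding two carbon-carbon double bonds. Sulfur S8 is bonded to the saturated carbon C6 and to C3; C3 is double-bonded to C2, C2 is singly bonded to C5, C5 is double-bonded to C9, and C9 is joined to C6. In each reaction S8-C6 breaks, and no bond forms between atoms that were unbonded. S8-C3 rises to a double bond, C6-C9 rises to a double bond, and C5-C2 rises to a double bond. C9-C5 drops to a single bond, and C2-C3 drops to a single bond.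

The members differ at C5 alone. In the hydrogen member C5 carries a hydrogen atom; in the 4-(methoxycarbonyl)phenyl member it carries a benzene ring with a methyl ester at its para position. This position stands apart from the breaking bond, with C9 between C5 and C6, and with C2 and C3 between C5 and S8. The bonds C9-C5 and C5-C2 both end at C5, and the group is attached there by a bond drawn single on both sides.

Each product is an open chain. C6 is a methylene end double-bonded to C9, C9 is singly bonded to C5, C5 is double-bonded to C2, C2 is singly bonded to C3, and C3 is double-bonded to S8 at the thiocarbonyl end.

No lower barrier is named where the two lie within 1.0 kcal/mol; the numbers compared are barriers at B3LYP-D3(BJ)/def2-SVP in the gas phase; both kinds of energy are computed on one set of geometries, optimised at B3LYP-D3(BJ)/def2-SVP, with the harmonic frequencies from there; both members' barriers are counted from the reactant at its lowest located minimum; a zero-point-corrected energy holds the electronic energy and the zero-point energy of the harmonic vibrations. The barriers in electronic energy are 24.1 kcal/mol for the hydrogen member and 23.0 kcal/mol for the 4-(methoxycarbonyl)phenyl member: the two lie 1.1 kcal/mol apart, and the 4-(methoxycarbonyl)phenyl member has the lower barrier. In the zero-point-corrected energy the barrier is 22.8 kcal/mol for the hydrogen member and 21.7 kcal/mol for the 4-(methoxycarbonyl)phenyl member; the gap is 1.1 kcal/mol, and the lower barrier is the 4-(methoxycarbonyl)phenyl member's. Going from electronic energy to the zero-point-corrected energy, the barrier of the hydrogen member moves by -1.3 kcal/mol, that of the 4-(methoxycarbonyl)phenyl member by -1.3 kcal/mol: taken as the 4-(methoxycarbonyl)phenyl member's barrier less the hydrogen member's, the gap is -1.1 kcal/mol before the change and after, the same to the tenth. Among 263 counted pairs that 242 reactions of the class form, barriers move by 1.3 kcal/mol in the median, gaps by 0.1 kcal/mol, each taken without its sign; in eight of ten pairs the gap moves by 0.2 kcal/mol at most; where the gap is called in electronic energy, in 160 pairs, the order holds in the zero-point-corrected energy in 158, turns in none and is too close to call in 2; this pair is one of those counted. As for a further pair of this class, what the gap is in electronic energy serves as the estimate in the zero-point-corrected energy, and eight of ten stay within 0.2 kcal/mol of that; the barriers themselves move at least twice as far: 1.3 kcal/mol in the median against 0.1 kcal/mol; what is counted is what the change of the kind of energy does to a pair's gap, not the error of the harmonic treatment. This pair's gap moves by 0.0 kcal/mol, within the allowance of 0.2 kcal/mol; the pair's order holds: the 4-(methoxycarbonyl)phenyl member has the lower barrier in electronic energy and in the zero-point-corrected energy.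

How often such an estimate holds was counted on some computed cases of the class; for further cases it may hold less often.

The electronic barriers are better taken from ωB97M-V/def2-TZVP, which on the same geometries gives 31.9 kcal/mol for the hydrogen member and 31.0 kcal/mol for the 4-(methoxycarbonyl)phenyl member.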